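The forecaster's first thought concerned the class of the step drawn as `[CH2:2]=[S+:6][O-:1].C/[CH:5]=[CH:7]\C(F)(F)F>>C[C@H:5]1[O:1][S:6][CH2:2][C@H:7]1C(F)(F)F`. The step drawn here, read from left to right, is a 1,3-dipolar cycloaddition of a sulfine (a thiocarbonyl oxide) to an alkene. Partner A is `[CH2:2]=[S+:6][O-:1]`, which bears O1, C2 and S6, and partner B is `C/[CH:5]=[CH:7]\C(F)(F)F`, which bears C5 and C7. Two bonds form, C2-C7 and O1-C5. The product is a five-membered ring of O1, S6, C2, C7 and C5, with the methyl group on C5 and the trifluoromethyl group on C7.

The forecaster reasoned that the sulfine carbon C2 should act as the nucleophilic end (probably mistakenly, as in a sulfine that end is usually the oxygen) and that the oxygen O1 should be the end that bonds poorly. It reasoned that the trifluoromethyl group should pull electron density from the alkene and, again probably mistakenly, that this should make C7 the natural partner for a nucleophilic C2; such a group usually makes the far carbon, here C5, the electrophilic one. The methyl group on C5 was thought to donate and to suit that carbon to O1. The forecaster expected the carbon-carbon distance at the transition state to be the shorter of the two. The carbon-oxygen distance should stay long at that point. On the energy, the forecaster weighed a small and reactive dipole against an internally disubstituted alkene. It assumed a weakly bound complex as the starting point for the climb. The forecaster reasoned that both forming bonds should still be stretched relative to their final values at the saddle point and that the transition state should be early.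

Geometry is the first thing to set against the optimised structure. The saddle point has a C2-C7 distance of 2.24 Å at the transition state. The forecast of 2.12 Å for C2-C7 came out 0.12 Å too short, which counts as a hit. Across the other new bond the calculation finds an O1-C5 distance of 2.20 Å. The forecast of 2.32 Å for O1-C5 came out 0.12 Å too long, which counts as a hit. The finished ring, for reference, has a C2-C7 distance of 1.54 Å at the product end of the path and an O1-C5 distance of 1.42 Å.

Energies are the next question, and barriers are counted from the complex of the two partners; unless something else is named they are given in electronic energy, in the gas phase, at ωB97M-V/def2-TZVP//B3LYP-D3(BJ)/def2-SVP. For this step the calculation arrives at a barrier in electronic energy above the complex of the two partners at ωB97M-V/def2-TZVP//B3LYP-D3(BJ)/def2-SVP in the gas phase that comes to 22.1 kcal/mol. The blind forecast of 15.5 kcal/mol for the barrier in electronic energy above the complex of the two partners at ωB97M-V/def2-TZVP//B3LYP-D3(BJ)/def2-SVP in the gas phase came out 6.6 kcal/mol too low. The overall balance of the step is a reaction energy of -34.2 kcal/mol in electronic energy between the minima at the two ends of the path at ωB97M-V/def2-TZVP//B3LYP-D3(BJ)/def2-SVP in the gas phase. As for the profile between those minima, the path has a single stage.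

The orbitals of the two partners are another matter to examine. Partner A has the HOMO of partner A at -7.3 eV at B3LYP-D3(BJ)/def2-SVP and the LUMO of partner A at -2.3 eV at B3LYP-D3(BJ)/def2-SVP. Partner B has the HOMO of partner B at -7.8 eV at B3LYP-D3(BJ)/def2-SVP and the LUMO of partner B at -0.7 eV at B3LYP-D3(BJ)/def2-SVP. The gap from the HOMO of partner B to the LUMO of partner A at B3LYP-D3(BJ)/def2-SVP, 5.5 eV, is smaller than the gap from the HOMO of partner A to the LUMO of partner B at B3LYP-D3(BJ)/def2-SVP, 6.6 eV.

For the electronic structure along the path, bond orders are Wiberg bond orders in the IAO basis and charges are IAO charges, at B3LYP-D3(BJ)/def2-SVP. At the saddle point, partner A has taken up 0.05 e of charge at the transition state, and partner B has given up 0.05 e of charge at the transition state. On the dipole, the carbon goes from a charge of -0.55 e on C2 at the reactant end of the path to a charge of -0.44 e on C2 at the transition state. Its oxygen goes from a charge of -0.78 e on O1 at the reactant end of the path to a charge of -0.71 e on O1 at the transition state.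

The bonds of the new ring can now be read at the same point, with C2-C7 with a bond order of 0.36 and O1-C5 with a bond order of 0.30. Among the bonds that the partners bring along, the calculation has C2-S6 with a bond order of 1.38, C7-C5 with a bond order of 1.49 and S6-O1 with a bond order of 1.16. C2-C7 has covered 36% of the way to its product bond order, and O1-C5 has covered 31% of the way to its product bond order. The two forming bonds have made 34% of their change in bond order on average, and the optimised structure has a synchronicity of 0.92 at the transition state. The blind forecast that the transition state would be early holds: the saddle point is early.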